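`O[c:8]1o[cH:3][cH:9][cH:1]1`

Look at the ring of atoms in which the bonds change, because that is where you begin. At the saddle point the reacting atoms C8 and C3, the two carbons that flank the ring oxygen of `O[c:8]1o[cH:3][cH:9][cH:1]1`, form a ring of three atoms with that oxygen, which is only a spectator; the bonds that change run round C8, C1, C9 and C3.

What does the drawing tell you? The starting molecule is a five-membered ring of four carbons and one oxygen, with a hydroxyl group on C8. Go round it: C8 is joined to the ring oxygen, the oxygen to C3, then come C9 and C1, and C1 is joined to C8 again. In the product `O[C:8]12O[CH:3]1[CH:9]=[CH:1]2` one new bond has appeared: C8-C3 forms, right across the ring. The other changes you can read off as well. C8-C1 drops to a single bond. C1-C9 rises to a double bond. C3-C9 drops to a single bond. The product is two small rings that share the new bond, one holding the oxygen and one holding the remaining double bond.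

Now you want an energy, and an energy needs a convention. Here it is: the level is B3LYP-D3(BJ)/def2-SVP in the gas phase and the energies are given in electronic energy, unless something else is named; a barrier is counted from the minimum at the reactant end of the path. The saddle point and the minima on both sides of it were optimised at B3LYP-D3(BJ)/def2-SVP, and each other level is a single point on those geometries.

Two questions are open. What does leaving out the dispersion term do to the barrier of this step? And what does going over to the third level do?

Take the shifts in that order. For the first change, set against B3LYP-D3(BJ)/def2-SVP, B3LYP/def2-SVP//B3LYP-D3(BJ)/def2-SVP moves the barrier, counted from the minimum at the reactant end of the path, by 0.2 kcal/mol, which counts as about the same, both in electronic energy in the gas phase. For the second change, set against B3LYP-D3(BJ)/def2-SVP, M06-2X/def2-TZVP//B3LYP-D3(BJ)/def2-SVP lowers the barrier, counted from the minimum at the reactant end of the path, by 1.6 kcal/mol, both in electronic energy in the gas phase.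

How high is the barrier itself, level by level? In the calculation, on the geometries optimised at B3LYP-D3(BJ)/def2-SVP, the saddle point's and those of the minima on both sides, the barrier in electronic energy above the minimum at the reactant end of the path in the gas phase comes to 95.9 kcal/mol at B3LYP-D3(BJ)/def2-SVP, 95.7 kcal/mol at B3LYP/def2-SVP and 94.3 kcal/mol at M06-2X/def2-TZVP.

Where does the path end, counted between its two minima? At the geometry's own level the calculation gives a 71.0 kcal/mol reaction energy in electronic energy between the minima at the two ends of the path at B3LYP-D3(BJ)/def2-SVP in the gas phase. The next level yields a 70.6 kcal/mol reaction energy in electronic energy between the minima at the two ends of the path at B3LYP/def2-SVP//B3LYP-D3(BJ)/def2-SVP in the gas phase. The third level comes out with a 66.4 kcal/mol reaction energy in electronic energy between the minima at the two ends of the path at M06-2X/def2-TZVP//B3LYP-D3(BJ)/def2-SVP in the gas phase.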